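What could the forecaster see, and what stayed hidden? It saw the structures, the bonds that change, the level, the medium and the question. It saw no number of the calculation.

What is drawn? The reaction reads `C(CC(=O)[O-])Sc1ncc([N+:5]([O-:1])=O)n1C.[Br:8][CH2:3]c1ccc(cc1)F>>C(=O)([O-])CCSc1n(c(cn1)[N+:5]([O:1][CH2:3]c1ccc(cc1)F)=O)C.[Br-:8]`.

As drawn, the step is a substitution of halide by an anion.

What do the structures show? The substrate carries a nitro group on a five-membered ring, and a side chain joined through sulfur ends in a carboxylate. In the nitro group N5 bears a formal positive charge and O1 a formal negative one. In the fluorobenzyl bromide C3 is a methylene carbon that bears Br8 and is joined to a ring with a fluorine opposite. O1-C3 forms and C3-Br8 breaks. In the product O1 is bonded to C3, and bromide stands apart as an anion.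

What might the barrier be, judged from these drawings alone? The forecaster reasoned that the benzylic carbon should be a good electrophile and that bromide should be a good leaving group. The forecaster judged the nitro oxygen to be the problem, as a very weak oxygen donor. The forecaster reasoned that alkylation would give a very high-energy centre at N5. The forecaster also expected charge to separate as bromide left. The forecaster concluded that these costs should fix the height of the barrier.

What should the transition state look like? The forecaster reasoned that so uphill a step should have a late transition state. The forecaster expected C3-Br8 to be stretched there. The forecaster reasoned that a poor donor would bind weakly, so O1-C3 should stay long.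

What is the barrier? The source of both geometries and energies is a neural network potential named OrbMol v2. Counting starts at the partners' complex, with gas-phase electronic energy, unless noted. The calculation gives a barrier of 37.9 kcal/mol. The blind forecast of 38.0 kcal/mol for the barrier was 0.1 kcal/mol too high. A single starting conformer lies behind the barrier.

What angle do O1, C3 and Br8 make? The optimised geometry has O1-C3-Br8 at 165° at the saddle.

How far have the bonds changed? GFN2-xTB gave the Wiberg bond orders and the charges. The calculation returns an O1-C3 bond order of 0.60 at the saddle point, a C3-Br8 bond order of 0.19 and an N5-O1 bond order of 1.09. As for the two partners, the substrate has given up charge at the transition state, and the fluorobenzyl bromide has taken up charge at the saddle point.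

What remains is the two lengths. For the bond to oxygen, the optimised structures have an O1-C3 distance of 1.48 Å at the path's product end and O1-C3 measuring 1.75 Å in the transition structure. The guess of 2.05 Å for O1-C3 turned out 0.30 Å too long.

The bond to bromine comes next. Here the calculation sets C3-Br8 measuring 1.97 Å at the path's reactant end beside C3-Br8 measuring 2.79 Å in the transition state. The forecast of 2.60 Å for C3-Br8 came out 0.19 Å too short. The potential approximates ωB97M-V/def2-TZVPD.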